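Here is the step in front of you today: `C[S@:2](=[O:8])[CH:6]1CCC(C#N)(C#N)C[CH2:3]1>>C[S:2][OH:8].N#CC1(C#N)CC[CH:6]=[CH:3]C1`. The step drawn here, read from left to right, is a sulfoxide syn elimination. Which bonds have to be made and broken? H3-O8 forms, while H3-C3 and C6-S2 break. H3 passes from C3 to O8, and C3-C6 rises to a double bond. Now, what are you starting from? The reactant, `C[S@:2](=[O:8])[CH:6]1CCC(C#N)(C#N)C[CH2:3]1`, is a six-membered carbon ring with a methylsulfinyl group on one ring carbon and two cyano groups on another. What sits at the reacting atoms? C6 carries the sulfur, one hydrogen and two ring neighbours: C3 and a methylene group. That methylene group leads through a second one to the carbon with the cyano groups. C3 is a ring methylene carbon, H3 is one of its two hydrogens, and its other ring neighbour is a methylene group bonded to that same carbon. S2 carries a methyl group and O8 and is drawn with a defined configuration. What do you have on the product side? One product, `C[S:2][OH:8]`, is methanesulfenic acid: S2 bears the methyl group and a single bond to O8, and O8 bears the former H3. The other, `N#CC1(C#N)C[CH:3]=[CH:6]CC1`, is a cyclohexene in which C3 and C6 each carry one hydrogen. Each reaction energy is taken between the separate, relaxed molecules of the two sides; the geometries come from B3LYP-D3(BJ)/def2-SVP and stay the same at both levels; electronic energies in the gas phase are used throughout. From B3LYP/def2-SVP to B3LYP-D3(BJ)/def2-SVP this step's reaction energy goes from 4.5 kcal/mol to 13.3 kcal/mol, a shift of +8.8 kcal/mol. In this class, with 121 steps counted, the same change of level shifts the reaction energy by +8.4 kcal/mol in the median, by +6.2 kcal/mol to +11.4 kcal/mol in eight of ten; this step, not one of those counted, lies inside that span. For a further step in this class, the estimate of the reaction energy at B3LYP-D3(BJ)/def2-SVP is the value at B3LYP/def2-SVP plus 8.4 kcal/mol, allowing 3.0 kcal/mol, as far as that span reaches from the median; the margin is on the shift between the two levels alone, not on how accurate either level is. On this step: 4.5 kcal/mol plus 8.4 kcal/mol gives 12.9 kcal/mol, against 13.3 kcal/mol at B3LYP-D3(BJ)/def2-SVP; the difference, 0.4 kcal/mol, is inside the margin; the rule aside, 8.8 kcal/mol separates the value at B3LYP/def2-SVP from the value at B3LYP-D3(BJ)/def2-SVP.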